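`CS[C:5](=[S:6])[O:8][CH2:7][CH2:2]c1cccc(F)c1>>CS[C:5]([SH:6])=[O:8].Fc1cccc([CH:2]=[CH2:7])c1`

`CS[C:5](=[S:6])[O:8][CH2:7][CH2:2]CC#N>>CS[C:5]([SH:6])=[O:8].N#CC[CH:2]=[CH2:7]`

The two reactions drawn here belong to one class: read from left to right, each is a Chugaev elimination.

The single change between the two structures is the group on C2: a 3-fluorophenyl ring in the 3-fluorophenyl member, a cyanomethyl group in the cyanomethyl member. Each reactant is a xanthate ester in which C5 carries a methylthio group, a double bond to S6 and a single bond to O8. O8 is joined to the methylene carbon C7, C7 is joined to C2, and C2 bears H2. In both reactions the H2-S6 bond forms and H2-C2 breaks. C7-O8 breaks in the same step. C2-C7 rises to a double bond, O8-C5 rises to a double bond, and C5-S6 drops to a single bond. The six atoms H2, C2, C7, O8, C5 and S6 make up the ring of the transition state. C2 is itself a reacting atom: the varied group stands on the carbon that gives up H2. In the 3-fluorophenyl member, the fluorine stands two ring bonds from the ring carbon joined to C2. In the cyanomethyl member, a methylene carbon is joined to C2 and bears the cyano group. Both reactions give the same thiol acid, in which C5 bears the methylthio group, a double bond to O8 and S6 carrying the former H2. The second product is an alkene with a double bond between C2 and C7 and the varied group on C2.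

The geometries come from the gas phase for both media; either member's barrier starts from the reactant at its lowest located minimum; all barriers here are electronic energies from one level, B3LYP-D3(BJ)/def2-SVP; which barrier is the lower is said only for gaps over 1.0 kcal/mol. For the 3-fluorophenyl member the barrier in the gas phase is 38.5 kcal/mol, for the cyanomethyl member it is 41.0 kcal/mol: the 3-fluorophenyl member has the lower barrier, by 2.5 kcal/mol. The 3-fluorophenyl member comes to a barrier of 37.8 kcal/mol in a conductor-like polarizable continuum model of toluene, the cyanomethyl member to one of 40.4 kcal/mol; the gap is 2.6 kcal/mol, and the lower barrier is the 3-fluorophenyl member's. The 3-fluorophenyl member's barrier moves by -0.7 kcal/mol from the gas phase to the conductor-like model of toluene, the cyanomethyl member's by -0.6 kcal/mol; the gap, the cyanomethyl member's barrier less the 3-fluorophenyl member's, goes from +2.5 kcal/mol to +2.6 kcal/mol: a move of 0.1 kcal/mol. For the 117 pairs counted in this class, which 137 reactions make up, a barrier's move has a median size of 0.8 kcal/mol, a gap's move one of 0.3 kcal/mol, and eight of ten gaps move by no more than 0.7 kcal/mol; counted over the 85 pairs whose gap is called in the gas phase: the same order in the conductor-like model of toluene in 78, the other order in none, too close to call in 7; the count takes in this pair too. Turning to a further pair of the class, the gap in the gas phase stands for the gap in the conductor-like model of toluene, give or take 0.7 kcal/mol in eight cases of ten; a single barrier is another matter: its median move, 0.8 kcal/mol, is at least twice the gap's, 0.3 kcal/mol; these numbers are on the change of medium alone, not on how true the continuum model is. Here the gap moves by 0.1 kcal/mol, which is within the allowance of 0.7 kcal/mol; the order of the two holds, with the 3-fluorophenyl member the lower in the gas phase as in the conductor-like model of toluene.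

How often such an estimate holds was counted on some computed cases of the class; for further cases it may hold less often.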